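In `COc1ccc([C@:3]2(C)[CH:1]=[CH:2][O:5]2)cc1>>COc1ccc(/[C:3](C)=[CH:1]/[CH:2]=[O:5])cc1`, the left-hand structure has a para-methoxyphenyl group and a methyl group on C3, and C1 and C2 each carry one hydrogen. As drawn, from left to right, this step is a four-electron ring opening of a 2H-oxete. The reactant is a four-membered ring of C3, C1, C2 and O5, in which C3 is bonded to O5 and to C1, C1 is doubly bonded to C2, and C2 is bonded to O5. C3 has four different partners and is drawn as a stereocentre of one defined configuration. The product is an open-chain unsaturated aldehyde, in which C2 is the aldehyde carbon, O5 is its carbonyl oxygen, and C3 is a doubly bonded carbon carrying the aryl ring and the methyl group. Its C1-C3 double bond is drawn with the aryl ring and C2 on opposite sides, and the stereocentre of the reactant has no counterpart in it. One bond breaks: O5-C3 is lost, and the ring opens with it. No connection appears between atoms that were apart on the left. C2-C1 drops to a single bond. O5-C2 rises to a double bond, and C1-C3 rises to a double bond. All energies are electronic energies in the gas phase; only the level of the energy changes: the geometries are those of B3LYP-D3(BJ)/def2-SVP; a reaction energy is the difference between the reactant and the product, each at its lowest located minimum. From B3LYP-D3(BJ)/def2-SVP to ωB97M-V/def2-TZVP this step's reaction energy goes from -30.7 kcal/mol to -23.9 kcal/mol: a shift of +6.8 kcal/mol. Within the class, over 319 counted steps, the median shift is +4.3 kcal/mol and eight of ten fall between +2.6 kcal/mol and +5.8 kcal/mol; this step is among those counted and lies over that span. With a further step of this class in hand, add 4.3 kcal/mol to the value at B3LYP-D3(BJ)/def2-SVP, and the result estimates its reaction energy at ωB97M-V/def2-TZVP; the margin is 1.7 kcal/mol (how far the span above reaches from its median); that margin is on the change of level alone. For this step the rule yields -30.7 kcal/mol plus 4.3 kcal/mol, that is -26.4 kcal/mol, against -23.9 kcal/mol at ωB97M-V/def2-TZVP, 2.5 kcal/mol away, outside the margin.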